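`[Rh+2:4]<-1<-2<-3<-4([O:5]C(C(C)(C)C)=[O:3])(<-[c-]5([c]4([c]1(C)[c]2(C)[c]53C)C)C)<-[n:1]1c(-c2oc3c(cc(cc3)O)[cH:6]2)ccc(c1F)NC`

The organic partner is a pyridine, bound to rhodium through N1. You see a benzofuran on the carbon on one side of N1, a fluorine on the carbon on the other side, and a methylamino group next to the fluorine. C6, with H6 on it, sits in the furan ring beside the carbon joined to the pyridine, and a hydroxyl group sits on the benzene ring. Here is the step: `[Rh+2:4]<-1<-2<-3<-4([O:5]C(C(C)(C)C)=[O:3])(<-[c-]5([c]4([c]1(C)[c]2(C)[c]53C)C)C)<-[n:1]1c(-c2oc3c(cc(cc3)O)[cH:6]2)ccc(c1F)NC>>[Rh+2:4]<-1<-2<-3<-45(<-[c]6([c]1(C)[c]2([c]3(C)[c-]46C)C)C)(<-[O:5]=C(C(C)(C)C)[OH:3])<-[n:1]1c(c(NC)ccc1-c1oc2ccc(cc2[c:6]15)O)F`. What sits on the metal besides N1? At the start Rh4 carries pentamethylcyclopentadienyl and pivalate. O5 holds the metal, and O3 stands free. The drawing shows a metalation of an aromatic carbon by rhodium, with the proton passed to a bound carboxylate. As drawn, Rh4-C6 and H6-O3 form, and C6-H6 breaks. At the start C6 touches Rh4, though the drawing shows no bond. The energies and coordinates were produced by a neural network potential, OrbMol v2.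

The forecaster saw the structures, the kind of step and a remark on the starting form, and no number. It read O3 as a free internal base on a fairly strong carboxylate, and it took the cationic rhodium to make the C6-H6 bond acidic. With C6 already touching Rh4, it judged that much of the cost of bringing the organic partner to the metal had been paid, which argued for a modest barrier. It also counted the electron-rich furan-type ring in favour, its C6 position made nucleophilic by the ring oxygen and the fused arene with its hydroxyl group. Against that it set the wider outer angles of a five-membered ring, which strain the bite of the new five-membered metallacycle, and the fluorine beside N1, which weakens pyridine donation, though the amino group partly compensates. It added that the side-on contact stabilised the reference minimum and had to be reorganised as C6 bent toward the metal and the hydrogen swung toward O3. It settled on a concerted, six-membered saddle point, somewhat early to central, with the hydrogen on its way across.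

What did the calculation find? Rh4-C6 moves from 2.48 Å through 2.21 Å in the transition state to 2.05 Å. The guess for Rh4-C6 at the saddle, 2.20 Å, lay 0.01 Å too short. How far has the hydrogen travelled? At the start C6-H6 is 1.08 Å, at the saddle point 1.34 Å. The forecast of 1.33 Å for C6-H6 in the transition structure came out 0.01 Å too short. At the transition state H6-O3 is 1.27 Å, at the end 0.99 Å. The angle C6-H6-O3 measures 174° at the transition state. What happens around the metal? Rh4-O5 is 2.10 Å in the transition state, against 2.05 Å at the start and 2.16 Å at the end. The angle O5-Rh4-C6 is 96° in the transition structure. The angle N1-Rh4-C6 is 78° in the transition structure and 78° at the end.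

Turn now to the energies. OrbMol v2 imitates ωB97M-V/def2-TZVPD; a small network taught at that level on similar steps corrected its electronic energies. The whole is a singly charged cation, treated without a counterion. The electronic energies include no zero-point energy, and a hydrogen moves in this step. Gas-phase electronic energy is meant, measured from the starting minimum. What does the step cost? The calculation yields a barrier of 12.3 kcal/mol. The barrier comes from a single initial conformer. On the barrier the forecaster gave 11.0 kcal/mol, which is 1.3 kcal/mol too low. Counted from the start, the final form is 1.0 kcal/mol higher. The final form faces a return barrier of 11.3 kcal/mol. Opening the carboxylate chelate comes before this step and is not in the barrier. The other steps of the cycle were left out.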